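`c1ccc([CH:5]=[N+:8]=[N-:7])cc1.[CH:3]#[CH:1]`

What does replacing the phenyl group on C5 by a phenylsulfonyl group do to the ring-forming step between a diazo compound and `C#C`?

The single change is the group on C5: one reaction starts from `[N-]=[N+]=Cc1ccccc1`, the other from `[N-]=[N+]=CS(=O)(=O)c1ccccc1`, and the partner `C#C` is identical in both. Drawn with labels, the phenyl member is `c1ccc([CH:5]=[N+:8]=[N-:7])cc1.[CH:3]#[CH:1]>>c1ccc([C@@H:5]2[N:8]=[N:7][CH:1]=[CH:3]2)cc1` and the phenylsulfonyl member is `O=S(=O)(c1ccccc1)[CH:5]=[N+:8]=[N-:7].[CH:3]#[CH:1]>>O=S(=O)(c1ccccc1)[C@H:5]1[N:8]=[N:7][CH:1]=[CH:3]1`. In each of them two bonds form, C5-C3 and N7-C1, C5-N8 drops to a single bond, and C1-C3 drops from a triple to a double bond. The ring that closes runs through C5, N8, N7, C1 and C3. The changed group therefore sits directly on a reacting atom, a carbon that gains a new bond to C3 in this step.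

Four questions are open. How high is the barrier in each member? What charge sits on C5, the atom bearing the group, at the transition state? How far have the two new bonds come in each member, and how evenly? Where does the step end?

The setting, unless another is named: electronic energy, ωB97M-V/def2-TZVP//B3LYP-D3(BJ)/def2-SVP, the gas phase, with a barrier measured from the separated molecules. For the barrier itself, the calculation finds that going from the phenyl member to the phenylsulfonyl member raises the barrier in electronic energy above the separated molecules at ωB97M-V/def2-TZVP//B3LYP-D3(BJ)/def2-SVP in the gas phase by 1.4 kcal/mol, from 15.8 kcal/mol to 17.2 kcal/mol.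

Now to the transition state of each member, where the reacting atoms form a ring of five atoms. The bond orders are of Wiberg's kind, in the IAO basis and the charges are IAO charges, at B3LYP-D3(BJ)/def2-SVP. As for its place on the path, the transition state is early in both members.

The atom to look at next is C5, the carbon that carries the change and takes up the new bond C5-C3. At this point the two members part: the charge on C5 at the transition state of the phenyl member, -0.12 e, is more positive than that at the transition state of the phenylsulfonyl member, -0.37 e.

The other end of the ring comes next, with N7-C1 and the atoms N7, C3 and C1, along with the progress of both new bonds. Here the two members are about the same in the mean share of their change in bond order that the two forming bonds have made, the charge on N7, the charge on C3, the charge on C1 and the synchronicity, all at the transition state.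

The step ends at `C1=C[C@H](c2ccccc2)N=N1` for the phenyl member and at `O=S(=O)(c1ccccc1)[C@@H]1C=CN=N1` for the phenylsulfonyl member. Between the two sides of the step, the reaction energy in electronic energy between the separate, relaxed molecules of the two sides at ωB97M-V/def2-TZVP//B3LYP-D3(BJ)/def2-SVP in the gas phase for the phenylsulfonyl member, -56.2 kcal/mol, is lower than that for the phenyl member, -53.3 kcal/mol.

One comparison remains, the barrier taken straight from the geometry calculation. The barrier in electronic energy above the separated molecules at B3LYP-D3(BJ)/def2-SVP in the gas phase for the phenylsulfonyl member, 11.3 kcal/mol, is lower than that for the phenyl member, 12.6 kcal/mol.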